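To get from left to right in `Clc1ccc([C:2]#[N+:9][S-:5])cc1.CCO[C:6]#[CH:1]>>CCO[c:6]1[c:2](-c2ccc(Cl)cc2)[n:9][s:5][cH:1]1` you have to make two new bonds, C2-C6 and S5-C1. The step drawn here, read from left to right, is a 1,3-dipolar cycloaddition of a nitrile sulfide to an alkyne.

Take the left-hand partner to begin with. What is it? The nitrile sulfide `[S-:5][N+:9]#[C:2]c1ccc(Cl)cc1` holds a chain of three atoms, C2, N9 and S5. C2 carries a triple bond to N9, N9 carries the formal positive charge, and S5, at the end of the chain, carries the formal negative charge. On C2 sits a phenyl ring, and that ring bears a chlorine atom para to C2. S5 has N9 as its one neighbour.

And the other partner? The alkyne `[CH:1]#[C:6]OCC` has its triple bond between C6 and C1. C6 bears an ethoxy group, attached through its oxygen, and C1 bears one hydrogen.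

Now lay the two side by side, as the labels tell you. Which end goes to which? C2 meets C6, and S5 meets C1. Look at what that does to the groups you have just read off: the carbon with the chlorophenyl group becomes joined to the carbon with the ethoxy group, and the sulfur becomes joined to the carbon with the hydrogen.

Does anything break? As drawn, no bond is lost altogether. C2-N9 is a triple bond on the left and a ring bond on the right, and the same goes for C6-C1: written with localised bonds, the product has a double bond at each of these two places. The nitrogen and the sulfur stay joined on both sides of the arrow. Keep these four bonds in view: C2-C6, S5-C1, C2-N9 and C6-C1.

What do you end up with? The product `CCO[c:6]1[cH:1][s:5][n:9][c:2]1-c1ccc(Cl)cc1` is an isothiazole, a five-membered ring of three carbons, one nitrogen and one sulfur. Walk round it by the labels: S5, N9, C2, C6, C1 and back to S5. C2 keeps the chlorophenyl group, C6 keeps the ethoxy group, C1 keeps its hydrogen, and N9 and S5 bear no substituent. The formal charges of the left-hand side are gone. Every atom of both partners is found again in the product.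

A bond's progress is the share made of its change in Wiberg bond order from end to end of the path; the energies, electronic, in the gas phase, at B3LYP-D3(BJ)/def2-SVP, count from the complex of the two partners. The step has a barrier of 16.5 kcal/mol and a reaction energy of -76.9 kcal/mol. The saddle point has C2-C6 at 2.30 Å (bond order 0.22) and S5-C1 at 2.74 Å (bond order 0.23). There the two forming bonds have come 19% of their way on the mean; in its class, 205 steps computed alike, the median is 18% and eight of ten lie between 16% and 20%: this step lies at the upper edge of that span, within a point of its end. Up to a reaction energy of -75.4 kcal/mol, their median, these steps make up the more downhill half, with saddle points at a median of 17%; the other half at 19%: in this class the bonds have come less far at the saddle points of the more downhill steps; this step is of the more downhill half. Three classes computed alike, in the order of their median reaction energies, each with that median and with the median of how far the bonds have come at its saddle points: this step's own class, 205 steps: -75.4 kcal/mol, 18%; 342 steps of the kind a [2+2] cycloaddition of a ketene with a carbonyl compound to a beta-lactone: -30.7 kcal/mol, 34%; 382 steps of the kind an azide-tetrazole ring closure: +0.9 kcal/mol, 36%. A next step of this step's class has 2 points to allow for around the class's median: eight of ten or more of its steps keep within that; less far the more downhill that next step is. At the more reliable ωB97M-V/def2-TZVP the median reaction energy for the azide-tetrazole ring closure would be about -5 kcal/mol in place of +0.9 kcal/mol, so over half of the steps counted for it are downhill, not uphill.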